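Notes to self, groups first, labels as in `CC(C)(C)/[CH:8]=[CH:2]/[CH2:1][O:6][CH:4]=[CH2:7]>>CC(C)(C)[C@H:8]([CH2:7][CH:4]=[O:6])[CH:2]=[CH2:1]`. The tert-butyl group sits directly on C8, one end of the C2-C8 double bond. The other end, C2, bears one hydrogen and is joined to the methylene carbon C1. C1 is bonded to O6, and O6 is bonded to C4, the inner carbon of a vinyl group whose outer end is the unsubstituted methylene C7. The reactant is an allyl vinyl ether: the chain C8, C2, C1, O6, C4, C7 has a double bond at each end and the oxygen in the middle. The chain ends are C7, with two hydrogens, and C8, with one hydrogen and the tert-butyl group.

Now set the two drawings side by side and the bond changes can be read off. C7-C8 forms and O6-C1 breaks. C4-O6 rises to a double bond and C1-C2 rises to a double bond. C7-C4 drops to a single bond and C2-C8 drops to a single bond. The allyl part leaves the oxygen at C1 and ends up joined to carbon at C8, its other end. In the product, C8 holds the tert-butyl group, a hydrogen, a new vinyl group made of C2 and C1, and the methylene C7, which is joined to the aldehyde carbon C4. That makes C8 a stereocentre, with four different groups on it. O6 ends as the aldehyde oxygen. The tert-butyl carbons carry no label and the group stays on C8 throughout. At the saddle point the reacting atoms form a ring of six atoms, in a boat shape.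

How high is that saddle point? Energies are electronic, at B3LYP-D3(BJ)/def2-SVP; the barrier is counted from the minimum at the reactant end of the path; each number in a solvent rests on single points at the gas-phase geometries and is set against the gas phase; 0.5 kcal/mol or less counts as about the same. For this step the calculation finds a barrier of 31.4 kcal/mol in the gas phase. In acetonitrile the conductor-like model lowers the barrier by 1.7 kcal/mol and SMD lowers it by 1.2 kcal/mol. In toluene the conductor-like model lowers the barrier by 0.9 kcal/mol and SMD lowers it by 0.5 kcal/mol: the second counts as about the same as in the gas phase. Of the two solvents in the conductor-like model, acetonitrile gives the lower barrier, by 0.8 kcal/mol. Charges are IAO charges. The labelled atoms are C1, C2, C8, C7, C4 and O6 of the drawn chain, and at them C7-C8 forms, O6-C1 breaks, C4-O6 and C1-C2 rise to double bonds, and C7-C4 and C2-C8 drop to single bonds. The labelled atoms bear 0.18 e more charge, whatever its sign, at the transition state than at the reactant end of the path. In every 100 steps computed alike whose labelled atoms bear over 0.10 e more charge, signs aside, at the transition state, acetonitrile in the conductor-like model lowers the barrier in 64, raises it in 16 and leaves it about the same in 20: this step belongs to the 64 with the lower barrier; in SMD acetonitrile lowers this step's barrier.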